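What sits on the reacting atoms? In `c1cc([C:4]#[N+:9][S-:8])ccc1C1CC1.Cl[C:6]#[CH:3]>>Cl[c:6]1[c:4](-c2ccc(C3CC3)cc2)[n:9][s:8][cH:3]1`, C4 bears a benzene ring with a cyclopropyl group para to it, C6 bears chlorine and C3 bears hydrogen. S8 is the end of the dipole, with N9 between it and C4. As drawn, from left to right, this step is a 1,3-dipolar cycloaddition of a nitrile sulfide to an alkyne. The bonds that must form are C4-C6 and S8-C3, and the product holds a ring closed by them.

What can the structures alone promise? The forecaster reasoned that a high-energy dipole would need no strong activating group on the alkyne. It thought that the frontier orbitals of dipole and alkyne would sit close together. The forecaster argued that an early transition state would offset the cost of two-point attachment. The forecaster expected the step to release energy because two pi bonds would be traded for two sigma bonds and a stabilized ring. It reasoned that the unstable starting dipole would add to that release.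

How high is the climb, then? Barriers are counted from the separated molecules; unless something else is named they are given in electronic energy, in the gas phase, at ωB97M-V/def2-TZVP//B3LYP-D3(BJ)/def2-SVP. The calculation gives a 12.5 kcal/mol barrier in electronic energy above the separated molecules at ωB97M-V/def2-TZVP//B3LYP-D3(BJ)/def2-SVP in the gas phase. The blind forecast of 12.0 kcal/mol for the barrier in electronic energy above the separated molecules at ωB97M-V/def2-TZVP//B3LYP-D3(BJ)/def2-SVP in the gas phase was 0.5 kcal/mol too low, which counts as a hit.

Is that the whole answer? Zero-point energy is the vibrational energy that a molecule keeps even in its lowest state. With that term included, the calculation has a 12.8 kcal/mol barrier in electronic energy with zero-point energy above the separated molecules at ωB97M-V/def2-TZVP//B3LYP-D3(BJ)/def2-SVP in the gas phase. Enthalpy comes next, with a 12.4 kcal/mol barrier in enthalpy above the separated molecules at ωB97M-V/def2-TZVP//B3LYP-D3(BJ)/def2-SVP in the gas phase. What of free energy? It brings a 23.4 kcal/mol barrier in free energy (harmonic, 1 atm) above the separated molecules at ωB97M-V/def2-TZVP//B3LYP-D3(BJ)/def2-SVP in the gas phase. A change of standard state leaves a 21.5 kcal/mol barrier in free energy (harmonic, 1 M) above the separated molecules at ωB97M-V/def2-TZVP//B3LYP-D3(BJ)/def2-SVP in the gas phase. A different treatment of the low modes brings a 24.1 kcal/mol barrier in free energy (low modes after Grimme, 1 atm) above the separated molecules at ωB97M-V/def2-TZVP//B3LYP-D3(BJ)/def2-SVP in the gas phase. With both choices made, the figure is a 22.3 kcal/mol barrier in free energy (low modes after Grimme, 1 M) above the separated molecules at ωB97M-V/def2-TZVP//B3LYP-D3(BJ)/def2-SVP in the gas phase.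

Does the functional matter on the same geometries? On the geometries optimised at B3LYP-D3(BJ)/def2-SVP, the saddle point's and those of the minima on both sides, the barrier in electronic energy above the separated molecules in the gas phase comes to 8.6 kcal/mol at B3LYP-D3(BJ)/def2-SVP, 14.7 kcal/mol at M06-2X/def2-TZVP, 8.3 kcal/mol at PBE0-D3(BJ)/def2-SVP and 12.5 kcal/mol at ωB97M-V/def2-TZVP. Each level can then be held against the geometry's own. Set against B3LYP-D3(BJ)/def2-SVP, M06-2X/def2-TZVP//B3LYP-D3(BJ)/def2-SVP raises the barrier, counted from the separated molecules, by 6.1 kcal/mol, both in electronic energy in the gas phase. Turning to the remaining level, set against B3LYP-D3(BJ)/def2-SVP, PBE0-D3(BJ)/def2-SVP//B3LYP-D3(BJ)/def2-SVP moves the barrier, counted from the separated molecules, by 0.3 kcal/mol, which counts as about the same, both in electronic energy in the gas phase.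

What does a surrounding continuum do? Going from the gas phase to a conductor-like polarizable continuum model of acetonitrile at B3LYP-D3(BJ)/def2-SVP, in electronic energy, raises the barrier, counted from the separated molecules, by 2.4 kcal/mol, and going from the gas phase to the SMD (solvation model based on density) continuum model of acetonitrile at B3LYP-D3(BJ)/def2-SVP, in electronic energy, raises the barrier, counted from the separated molecules, by 2.2 kcal/mol. The other medium comes next. Going from the gas phase to a conductor-like polarizable continuum model of toluene at B3LYP-D3(BJ)/def2-SVP, in electronic energy, raises the barrier, counted from the separated molecules, by 1.2 kcal/mol, and going from the gas phase to the SMD (solvation model based on density) continuum model of toluene at B3LYP-D3(BJ)/def2-SVP, in electronic energy, raises the barrier, counted from the separated molecules, by 1.7 kcal/mol.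

Where does the step lead? The path closes with a -83.9 kcal/mol reaction energy in electronic energy between the minima at the two ends of the path at ωB97M-V/def2-TZVP//B3LYP-D3(BJ)/def2-SVP in the gas phase. The geometry's own level gives a -75.8 kcal/mol reaction energy in electronic energy between the minima at the two ends of the path at B3LYP-D3(BJ)/def2-SVP in the gas phase. The free molecules show a -89.6 kcal/mol reaction energy in electronic energy between the separate, relaxed molecules of the two sides at ωB97M-V/def2-TZVP//B3LYP-D3(BJ)/def2-SVP in the gas phase. The blind forecast of -65.0 kcal/mol for the reaction energy in electronic energy between the separate, relaxed molecules of the two sides at ωB97M-V/def2-TZVP//B3LYP-D3(BJ)/def2-SVP in the gas phase was 24.6 kcal/mol too high.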